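My bonds to settle in `C=[N:1][C@:5](C)(O)[CH2:3][OH:6]>>C=[N:1][CH2:3][C:5](C)(O)[OH:6]`: C3-N1 forms, C5-O6 forms, C3-O6 breaks, C5-N1 breaks. That makes two bonds to make and two to break. I read the left side. C5 carries four groups: a methyl group, a hydroxyl group, N1 and C3. N1 has a double bond to a methylene carbon and a single bond to C5. C3 is a methylene carbon joined to C5 and to O6. O6 is a hydroxyl oxygen. Now the right side. N1 is bonded to C3. O6 is bonded to C5. C3 and C5 stay joined. The double bond at N1 stays as drawn. C5 now bears two hydroxyl groups beside its methyl group. So N1 and O6 trade carbons. Four atoms take part: C3, C5, N1 and O6. At the transition state they form a ring of four atoms.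

I fix my terms now. By bond order is meant the Wiberg bond order in the IAO basis. Also, unless something else is named, an energy here is an electronic energy at B3LYP-D3(BJ)/def2-SVP in the gas phase, and a barrier is counted from the minimum at the reactant end of the path.

I look at C5-N1 and C3-O6 here, and at the gaps C3-N1 and C5-O6. 3% into the stretch of the path in which the bonds change, the electronic energy at B3LYP-D3(BJ)/def2-SVP in the gas phase stands at 27.1 kcal/mol above the minimum at the reactant end of the path; C3-N1 is 2.44 Å long (bond order 0.01), C5-O6 is 2.43 Å long (0.04), C3-O6 is 1.40 Å long (0.98), C5-N1 is 1.81 Å long (0.80).

Do the four bonds change together or one after the other? Along the path C3-N1 lags behind C5-N1, and along the path C5-O6 lags behind C5-N1. I want the marks for C5-N1 and C3-N1. C5-N1 reaches half of its change at 32% of the stretch of the path in which the bonds change, and C3-N1 reaches half of its change at 63% of that stretch. The path runs in one stage.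

Where does the transition state lie? The transition state lies at 55% of the stretch of the path in which the bonds change. The four forming and breaking bonds have made 49% of their change in bond order at the transition state, on average: by that measure (under 40% early, over 60% late) it is central; where it lies on the way, in per cent of the stretch, is another measure. Which of the two breaking bonds has come further there? At the transition state, C3-O6 is less advanced than C5-N1. And at C5, which has come further, the old bond to N1 or the new bond to O6? C5-N1 is further along than C5-O6 at the transition state. How high is that point? The calculation gives a barrier in electronic energy above the minimum at the reactant end of the path at B3LYP-D3(BJ)/def2-SVP in the gas phase that comes to 91.5 kcal/mol. Right beside it stands a barrier in electronic energy above the minimum at the reactant end of the path at ωB97M-V/def2-TZVP//B3LYP-D3(BJ)/def2-SVP in the gas phase that comes to 95.5 kcal/mol.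

I go on to C3-N1 and C5-O6, the two new bonds. 99% into the stretch of the path in which the bonds change, the electronic energy at B3LYP-D3(BJ)/def2-SVP in the gas phase stands at 20.5 kcal/mol above the minimum at the reactant end of the path; C3-N1 is 1.48 Å long (bond order 0.99), C5-O6 is 1.67 Å long (0.81), C3-O6 is 2.29 Å long (0.03), C5-N1 is 2.48 Å long (0.01). The point at 99% of that stretch is not the path's end: its energy stands 24.1 kcal/mol above the minimum at the product end of the path. Next comes a -3.6 kcal/mol reaction energy in electronic energy between the minima at the two ends of the path at B3LYP-D3(BJ)/def2-SVP in the gas phase.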